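A: Take the drawing: `c1(ccc(o1)CO)-c1c2c([n:9]cnc2)n(Cc2ccccc2F)n1.[CH3:2][Cl:6]>>Fc1c(Cn2c3[n+:9](cncc3c(-c3oc(CO)cc3)n2)[CH3:2])cccc1.[Cl-:6]`. N9 is a ring nitrogen of the substrate. On one side it has a ring carbon with one hydrogen, and that carbon also bonds to the other nitrogen of the same ring. On the other side stands a fusion carbon, which bears the pyrazole nitrogen with the fluorobenzyl group. C2 carries three hydrogens and Cl6.

B: Which bonds change?

A: N9-C2 forms and C2-Cl6 breaks. In the product N9 carries a positive formal charge, and chloride stands alone.

What happens here is a substitution of halide by the ring nitrogen of a pyridine-type ring.

B: How high is the barrier, in which kind of energy, and counted from where?

A: For the numbers, values are gas-phase electronic energy, counted from the isolated molecules, where nothing else is named. The origin of energies and geometries is a neural network potential, OrbMol v2. On that basis this step has a barrier that comes to 36.5 kcal/mol above the separate molecules, in electronic energy. The path was followed from a single starting conformer.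

B: That is the bare electronic energy. What happens in free energy, and how are the soft vibrations handled?

A: In the treatment after Grimme, each vibration's entropy lies between that of a harmonic oscillator and that of a free rotor, and the softer the vibration, the closer it comes to the rotor, while zero-point energy and enthalpy stay harmonic. The calculation then places the step at a barrier that comes to 49.3 kcal/mol above the separated molecules, in free energy (low modes treated after Grimme, 1 atm and 298 K). The barrier from the separate molecules goes up by 12.8 kcal/mol once free energy takes the place of electronic energy.

B: And counted from the pair that the two partners form, how high is it?

A: There the step has a barrier that comes to 41.5 kcal/mol above the complex of the two partners, in electronic energy. Counting from the complex of both partners instead of the separate molecules adds 5.0 kcal/mol to the electronic barrier.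

B: And in free energy?

A: The step then has a barrier that comes to 43.2 kcal/mol above the two partners' complex, in free energy. The potential was fitted to ωB97M-V/def2-TZVPD.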